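`Clc1ccc([N:3]=[N+:2]=[N-:1])cc1.Clc1cccc([C:7]#[N:5])c1`

Two bonds have to be made, N3-C7 and N1-N5, and the 4-chlorophenyl member shows where they go: `Clc1ccc([N:3]=[N+:2]=[N-:1])cc1.Clc1cccc([C:7]#[N:5])c1>>Clc1ccc(-[n:3]2[n:2][n:1][n:5][c:7]2-c2cccc(Cl)c2)cc1`. No bond is drawn as breaking outright. The azide chain runs N3, N2, N1, and its two ends each pick up one end of the cyano group: N3 bonds to the carbon C7, N1 bonds to the nitrogen N5. C7 and N5, joined by a triple bond in the cyano group, stay bonded and sit in the new ring. As drawn, that ring holds five atoms: N3, N2, N1, N5 and C7. In the azide, N2 carries a formal plus charge and N1 a formal minus charge; the drawn product carries neither.

Every member uses the same partner, `[N:5]#[C:7]c1cccc(Cl)c1`, with chlorine meta to the cyano group. What I swap is the group on N3, the atom that receives the new bond to C7, and that group sits directly on the reacting chain. In the product, N3 and C7 are neighbours in the ring, with the varied group on one and the partner's chlorine-bearing ring on the other.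

The four azides fall into two sets as drawn. In `[N-:1]=[N+:2]=[N:3]c1ccc(Cl)cc1`, N3 is attached to a ring carbon of a benzene ring with chlorine para to the nitrogen. In the other three, N3 is attached to a carbon with four single bonds: the ethyl member `CCN=[N+]=[N-]`, the methoxymethyl member `COCN=[N+]=[N-]` and the isopropyl member `CC(C)N=[N+]=[N-]`. Ethyl and methoxymethyl both attach through a methylene carbon, and in methoxymethyl that carbon also bears an oxygen. Isopropyl attaches through a carbon bearing two methyl groups. In these three, the reacting atoms form a ring of five atoms at the transition state.

What I want to know is how high the climb is for each group on N3, and what else shifts from one group to the next. Unless something else is named, an energy here is an electronic energy at ωB97M-V/def2-TZVP on geometries from B3LYP-D3(BJ)/def2-SVP in the gas phase and a barrier is counted from the separated molecules. Across the four groups, in rising order of the barrier in electronic energy above the separated molecules at ωB97M-V/def2-TZVP//B3LYP-D3(BJ)/def2-SVP in the gas phase: the methoxymethyl member, 23.7 kcal/mol, and the ethyl member, 24.3 kcal/mol, and the isopropyl member, 24.3 kcal/mol, about the same; the 4-chlorophenyl member, 25.6 kcal/mol. Over the series the calculation finds a range of 1.9 kcal/mol between the lowest and the highest value of the barrier in electronic energy above the separated molecules at ωB97M-V/def2-TZVP//B3LYP-D3(BJ)/def2-SVP in the gas phase in the series.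

Does the energy of the whole reaction shift as well? For the step from the two molecules to the finished ring, in rising order of the reaction energy in electronic energy between the separate, relaxed molecules of the two sides at ωB97M-V/def2-TZVP//B3LYP-D3(BJ)/def2-SVP in the gas phase: the ethyl member, -34.7 kcal/mol, and the methoxymethyl member, -34.7 kcal/mol, and the isopropyl member, -34.3 kcal/mol, about the same; the 4-chlorophenyl member, -30.5 kcal/mol.

Now the geometry at the top of the climb. Does N1-N5, at the other end of the azide from the varied group, differ from member to member? In rising order of the length of N1-N5 at the transition state: the 4-chlorophenyl member, 2.01 Å; the ethyl member, 2.10 Å, and the methoxymethyl member, 2.10 Å, and the isopropyl member, 2.12 Å, about the same. Next to the varied group, the optimised structures have N3-C7 at 1.95 Å at the transition state of the 4-chlorophenyl member and N3-C7 at 1.93 Å at the transition state of the ethyl member. The same bond stands in the remaining two at N3-C7 at 1.93 Å at the transition state of the methoxymethyl member and N3-C7 at 1.92 Å at the transition state of the isopropyl member.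

Lengths give one view and bond orders another. By bond order is meant the Wiberg bond order in the IAO basis, at B3LYP-D3(BJ)/def2-SVP. How far have the two new bonds come by this point? On average the two forming bonds stand at 32% of their change in bond order at the transition state of the 4-chlorophenyl member, and on average the two forming bonds stand at 30% of their change in bond order at the transition state of the ethyl member. For the other two groups, on average the two forming bonds stand at 31% of their change in bond order at the transition state of the methoxymethyl member, and on average the two forming bonds stand at 30% of their change in bond order at the transition state of the isopropyl member. The transition state is early in all four members.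

How evenly are the two bonds being made? In rising order of the synchronicity at the transition state: the isopropyl member, 0.89, and the methoxymethyl member, 0.90, and the ethyl member, 0.91, about the same; the 4-chlorophenyl member, 0.99. N3-C7 and N1-N5 are about equally far along at the transition state of the 4-chlorophenyl member.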